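Let us put the step on the board: `C[c:7]1nc[cH:4][n:3][n:6]1.Br[C:1]#[CH:8]>>C[c:7]1nc[cH:4][cH:8][c:1]1Br.[N:3]#[N:6]`. Two bonds form, C7-C1 and C4-C8, and two break, C7-N6 and N3-C4. N3 and N6 leave the ring as `N#N`. The partner `[CH:8]#[C:1]Br` brings in C1 and C8, with the bromine on C1. The product `Cc1ncccc1Br` has a six-membered ring.

What does the path meet between these two ends? How high is its saddle point, and what exactly do we mean when we say "high"? From where do we start the count?

As drawn, from left to right, this step is a Diels-Alder reaction of a triazine or pyridazine with an alkyne in which dinitrogen leaves in the same kinetic step. From the saddle point the path followed at this level leads down to the aromatic ring and dinitrogen and passes the bicyclic adduct's geometry without stopping at a minimum.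

Before we name a height, we fix our convention: unless the sentence names something else, read every energy as electronic energy at ωB97M-V/def2-TZVP on geometries from B3LYP-D3(BJ)/def2-SVP in the gas phase and every barrier as measured from the separated molecules. For the saddle point the calculation gives a barrier of 25.1 kcal/mol in electronic energy above the separated molecules at ωB97M-V/def2-TZVP//B3LYP-D3(BJ)/def2-SVP in the gas phase.

Now we go through the kinds of energy in turn. Zero-point energy takes us to a barrier of 25.9 kcal/mol in electronic energy with zero-point energy above the separated molecules at ωB97M-V/def2-TZVP//B3LYP-D3(BJ)/def2-SVP in the gas phase. With enthalpy we write a barrier of 25.0 kcal/mol in enthalpy above the separated molecules at ωB97M-V/def2-TZVP//B3LYP-D3(BJ)/def2-SVP in the gas phase.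

Next comes the quantity that enters the rate constant of transition state theory, the difference between the saddle point and the starting state at a given temperature and pressure. In free energy the saddle point stands at a barrier of 37.9 kcal/mol in free energy (harmonic, 1 atm) above the separated molecules at ωB97M-V/def2-TZVP//B3LYP-D3(BJ)/def2-SVP in the gas phase. The treatment of the low modes brings us to a barrier of 37.9 kcal/mol in free energy (low modes after Grimme, 1 atm) above the separated molecules at ωB97M-V/def2-TZVP//B3LYP-D3(BJ)/def2-SVP in the gas phase. The standard state then brings us to a barrier of 36.0 kcal/mol in free energy (low modes after Grimme, 1 M) above the separated molecules at ωB97M-V/def2-TZVP//B3LYP-D3(BJ)/def2-SVP in the gas phase.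

So far we have counted from the molecules apart. The two partners also form a complex, and that gives us a second place to start. From the complex the calculation yields a barrier of 29.0 kcal/mol in electronic energy above the complex of the two partners at ωB97M-V/def2-TZVP//B3LYP-D3(BJ)/def2-SVP in the gas phase. On the free-energy side, that zero carries a barrier of 33.1 kcal/mol in free energy (harmonic, 1 atm) above the complex of the two partners at ωB97M-V/def2-TZVP//B3LYP-D3(BJ)/def2-SVP in the gas phase.

How far apart do the two zeros lie? Counted from the complex of the two partners the barrier in electronic energy at B3LYP-D3(BJ)/def2-SVP in the gas phase is 5.4 kcal/mol higher than counted from the separated molecules. One caution: in a basis of this size each partner borrows the other's basis functions once the two are close, which lowers the complex and the transition state by a few kcal/mol against the separated molecules (basis-set superposition).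

Where does the step lead us? The calculation finds a reaction energy that comes to -102.4 kcal/mol in electronic energy between the minima at the two ends of the path at B3LYP-D3(BJ)/def2-SVP in the gas phase. Our step has a reaction energy that comes to -104.8 kcal/mol in electronic energy between the minima at the two ends of the path at ωB97M-V/def2-TZVP//B3LYP-D3(BJ)/def2-SVP in the gas phase.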